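`Br[C:7]#[N+:6][O-:8].C/[N:5]=[CH:3]/c1cccc(OC(F)(F)F)c1`

Look at the ring of five reacting atoms at the saddle point of this step, C7, N6, O8, C3 and N5, and at the reaction that brings them together: `Br[C:7]#[N+:6][O-:8].C/[N:5]=[CH:3]/c1cccc(OC(F)(F)F)c1>>C[N:5]1[C:7](Br)=[N:6][O:8][C@@H:3]1c1cccc(OC(F)(F)F)c1`

As drawn, from left to right, this step is a 1,3-dipolar cycloaddition of a nitrile oxide to an imine.

What can you read off the drawing? In the first molecule, C7 carries the bromine and is triply bonded to N6, and N6 is joined to O8. N6 bears the positive formal charge and O8 the negative one. In the second molecule, N5 carries a methyl group and is double-bonded to C3. C3 carries a hydrogen and a phenyl ring with a trifluoromethoxy group in the meta position. Which bonds must change? Two bonds form, C7-N5 and O8-C3. N5-C3 drops to a single bond, and C7-N6, drawn triple on the left, is drawn double on the right.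

Where does the geometry come from? The saddle point and the minima on both sides were optimised at B3LYP-D3(BJ)/def2-SVP in the gas phase. Every other level you meet here is a single point on those geometries. So what does a change of level do to this barrier? How high does the barrier stand at each level? And what of the reaction energy? Unless something else is named, an energy here is an electronic energy at B3LYP-D3(BJ)/def2-SVP in the gas phase and a barrier is counted from the separated molecules.

Shifts come first. Take the level that keeps the basis set of the geometry's own level. In electronic energy in the gas phase, the change from B3LYP-D3(BJ)/def2-SVP to B3LYP/def2-SVP//B3LYP-D3(BJ)/def2-SVP raises the barrier, counted from the separated molecules, by 9.6 kcal/mol. Next comes a level with another basis set. In electronic energy in the gas phase, the change from B3LYP-D3(BJ)/def2-SVP to B3LYP/6-31G(d)//B3LYP-D3(BJ)/def2-SVP raises the barrier, counted from the separated molecules, by 7.3 kcal/mol (this shift includes the effect of dropping the dispersion correction). Last, you keep that basis set and take another functional. In electronic energy in the gas phase, the change from B3LYP-D3(BJ)/def2-SVP to M06-2X/6-31G(d)//B3LYP-D3(BJ)/def2-SVP raises the barrier, counted from the separated molecules, by 3.9 kcal/mol.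

Now the barriers themselves, in the same order. You begin from a barrier that comes to 2.9 kcal/mol in electronic energy above the separated molecules at B3LYP-D3(BJ)/def2-SVP in the gas phase. The first single point gives a barrier that comes to 12.5 kcal/mol in electronic energy above the separated molecules at B3LYP/def2-SVP//B3LYP-D3(BJ)/def2-SVP in the gas phase. The second gives a barrier that comes to 10.2 kcal/mol in electronic energy above the separated molecules at B3LYP/6-31G(d)//B3LYP-D3(BJ)/def2-SVP in the gas phase. The third gives a barrier that comes to 6.8 kcal/mol in electronic energy above the separated molecules at M06-2X/6-31G(d)//B3LYP-D3(BJ)/def2-SVP in the gas phase.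

What about the two ends of the path? Your starting point here is a reaction energy of -42.7 kcal/mol in electronic energy between the separate, relaxed molecules of the two sides at B3LYP-D3(BJ)/def2-SVP in the gas phase. The first single point gives a reaction energy of -35.1 kcal/mol in electronic energy between the separate, relaxed molecules of the two sides at B3LYP/def2-SVP//B3LYP-D3(BJ)/def2-SVP in the gas phase. The second gives a reaction energy of -38.9 kcal/mol in electronic energy between the separate, relaxed molecules of the two sides at B3LYP/6-31G(d)//B3LYP-D3(BJ)/def2-SVP in the gas phase. The third gives a reaction energy of -52.8 kcal/mol in electronic energy between the separate, relaxed molecules of the two sides at M06-2X/6-31G(d)//B3LYP-D3(BJ)/def2-SVP in the gas phase.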